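Start with the drawing. The starting diene, `C[C:1]1=[CH:5][CH:6]=[CH:4][C@@H:2]1[SiH3:7]`, is a five-membered carbon ring with one saturated carbon, C2, and that carbon carries the silyl group and one hydrogen. C2 has two ring neighbours, and they are not alike. C1 carries the methyl group and is double-bonded to C5. C4 carries one hydrogen and is double-bonded to C6. C5 and C6 each carry one hydrogen as well.

The silyl group can step to either neighbour, and that is the fork. Both paths break one and the same bond, Si7-C2, and they part over the carbon that receives silicon.

Path 1 is `C[C:1]1=[CH:5][CH:6]=[CH:4][C@@H:2]1[SiH3:7]>>C[C:1]1=[CH:2][C@@H:4]([SiH3:7])[CH:6]=[CH:5]1`. Here Si7-C4 forms. C2-C1 rises to a double bond and C6-C5 rises to a double bond, while C4-C6 drops to a single bond and C5-C1 drops to a single bond. The product, `C[C:1]1=[CH:2][C@@H:4]([SiH3:7])[CH:6]=[CH:5]1`, is the same kind of molecule as the starting diene: silyl on a ring carbon with one hydrogen, methyl on a double-bond carbon, and now C2 stands between those two carbons.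

Path 2 is `C[C:1]1=[CH:5][CH:6]=[CH:4][C@@H:2]1[SiH3:7]>>C[C@@:1]1([SiH3:7])[CH:5]=[CH:6][CH:4]=[CH:2]1`. Here Si7-C1 forms. C2-C4 rises to a double bond and C5-C6 rises to a double bond, while C1-C5 drops to a single bond and C6-C4 drops to a single bond. The product, `C[C:1]1([SiH3:7])[CH:5]=[CH:6][CH:4]=[CH:2]1`, is a different kind of molecule: C1 is now the saturated carbon and holds both methyl and silyl, and C2, C4, C5 and C6 make up the two double bonds.

Which way would a chemist bet from these drawings alone? The forecaster reasoned that the two transition states would differ only in what the receiving carbon carries. It expected that C4 would take the silyl group with nothing in its way. The forecaster argued that the methyl group on C1 would stand in the way of the arriving silyl group. It reasoned that an electron-donating methyl group would make C1 a poorer site for the negative ring charge and for the new carbon-silicon bond. The forecaster thought that moving the methyl group off the diene would cost some stabilisation of a double bond, and that part of this loss would show at the transition state. The forecaster expected that all these effects would point the same way and that path 1 would have the lower barrier.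

What follows is electronic energy at ωB97M-V/def2-TZVP on geometries from B3LYP-D3(BJ)/def2-SVP in the gas phase wherever nothing else is named, with each barrier counted from the reactant at its lowest located minimum. The blind forecast that path 1 would have the lower barrier does not hold: the barrier in electronic energy above the reactant at its lowest located minimum at ωB97M-V/def2-TZVP//B3LYP-D3(BJ)/def2-SVP in the gas phase on path 2, 13.6 kcal/mol, and that on path 1, 13.5 kcal/mol, are about the same.

Now for the saddle points themselves. By bond order is meant the Wiberg bond order in the IAO basis, at B3LYP-D3(BJ)/def2-SVP. On path 1 the optimised saddle point has lengths of 2.14 Å for Si7-C4 and 2.14 Å for Si7-C2 at the transition state of path 1. Si7-C4 has covered 51% of the way to its product bond order. On path 2 the optimised saddle point has lengths of 2.16 Å for Si7-C1 and 2.16 Å for Si7-C2 at the transition state of path 2. Si7-C1 has covered 52% of the way to its product bond order.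

With both structures in view, back to their energies. The barrier in electronic energy above the reactant at its lowest located minimum at ωB97M-V/def2-TZVP//B3LYP-D3(BJ)/def2-SVP in the gas phase of path 1 and that of path 2 lie 0.1 kcal/mol apart, which counts as about the same. Path 1 and path 2 lie too close to name a winner.

What do the two saddle points share? The two paths are about the same in the Si7-C2 distance and the share of its change in bond order that Si7-C2 has made, all at the transition state. As for their place along the way from reactant to product, the transition state is central in both paths.

The drawings part most clearly at the far end of each path: methyl and silyl stand on separate carbons on path 1 and on one carbon on path 2. How do the two products stand in energy against the reactant? The reaction energy in electronic energy between the separate, relaxed molecules of the two sides at ωB97M-V/def2-TZVP//B3LYP-D3(BJ)/def2-SVP in the gas phase on path 1, -0.1 kcal/mol, is lower than that on path 2, 3.2 kcal/mol.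

One further pair of barriers comes from the energies of the geometry step itself: the barrier in electronic energy above the reactant at its lowest located minimum at B3LYP-D3(BJ)/def2-SVP in the gas phase on path 2, 15.3 kcal/mol, and that on path 1, 14.9 kcal/mol, are about the same.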